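On the aldehyde `[O:9]=[CH:1]Cc1ccncc1`, the carbonyl carbon C1 carries one hydrogen, a double bond to O9 and a methylene group. O9 is bonded to C1 alone. The methylene group is the single carbon between the carbonyl and a pyridine ring, and it sits on the ring carbon across from the ring nitrogen. That ring is six-membered, with five carbons and one nitrogen, and as drawn the ring nitrogen carries neither a hydrogen nor a substituent.

The other reactant is ammonia borane, `[BH3-:4][NH3+:3]`. The drawing gives B4 a formal negative charge and N3 a formal positive charge, with a single bond between them. B4 carries three hydrogens, H4 among them, and N3 carries three, H3 among them. Neither end bears a carbon group.

The labelled equation is `[BH3-:4][NH3+:3].c1cc(C[CH:1]=[O:9])ccn1>>[BH2:4][NH2:3].c1cc(C[CH2:1][OH:9])ccn1`. Read as a synthetic chemist reads a reduction, it takes one hydrogen from each end of the borane and puts one on each end of the carbonyl. As drawn, in the same step, H3-N3 breaks and H3-O9 forms, B4-H4 breaks and H4-C1 forms, and C1-O9 drops to a single bond.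

Two products leave. One is the aminoborane `BN`, with two hydrogens on boron, two on nitrogen and neither formal charge. The other is the primary alcohol `OCCc1ccncc1`. Its hydroxyl group stands on the former carbonyl carbon, which is now a second methylene group. The original methylene group stays where it was, between that carbon and the ring, and the pyridine ring comes through as drawn, with its nitrogen in the same place. The chain from ring to hydroxyl group is now two carbons of methylene type.

A card of this reaction's class is counted over 43 reactions that we have computed ourselves, each with a path that joins its two ends; each is, as drawn, a transfer of two hydrogens from an amine borane to a carbonyl group; all of them pair ammonia borane or an amine borane with an aliphatic aldehyde; the same holds of this reaction, which is not one of them. A barrier counts from the separated molecules; all energies are electronic, at ωB97M-V/def2-TZVP//B3LYP-D3(BJ)/def2-SVP in the gas phase. From 0.8 kcal/mol to 5.4 kcal/mol run the middle eight tenths of the card's barriers; their median, 2.9 kcal/mol, is what the card estimates for this reaction. How far such an estimate carries, the members show: left out in turn and given the median of the others, they are missed by 1.8 kcal/mol on the mean; for 65% of them the estimate lies within two kcal/mol. For this reaction the calculation gives a barrier of 0.9 kcal/mol. Against the card's middle eight tenths this barrier lies at the span's lower edge. The estimate is 2.0 kcal/mol too high; this miss is about as large as the card's mean error, 1.8 kcal/mol. At the saddle point, H3-O9: between 1.33 Å and 1.41 Å in eight of ten of the card's reactions, 1.38 Å in their median, which is the estimate, 1.38 Å in the calculation, 0.00 Å apart; H4-C1: between 1.36 Å and 1.42 Å in eight of ten of the card's reactions, 1.39 Å in their median, which is the estimate, 1.38 Å in the calculation, 0.01 Å apart; H3-N3: between 1.13 Å and 1.16 Å in eight of ten of the card's reactions, 1.14 Å in their median, which is the estimate, 1.14 Å in the calculation, 0.00 Å apart; B4-H4: between 1.35 Å and 1.38 Å in eight of ten of the card's reactions, 1.37 Å in their median, which is the estimate, 1.38 Å in the calculation, 0.01 Å apart. The two forming bonds are equally long to within 0.03 Å, in the estimate and in the calculation. As judged by how far its bonds have changed, the saddle point is early.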